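How far along its path does the saddle point of this step lie: `N#Cc1cccc([C@H:9]([C:3]#[CH:4])[O:6][CH:1]=[CH2:8])c1>>N#Cc1cccc([CH:9]=[C:3]=[CH:4][CH2:8][CH:1]=[O:6])c1`?

Start with the bonds that have to be made and broken: C8-C4 forms, and O6-C9 breaks. As drawn, from left to right, this step is a propargyl Claisen-type [3,3]-sigmatropic rearrangement to an allene.

Now read the reactant, `[CH:4]#[C:3][C@H:9]([O:6][CH:1]=[CH2:8])c1cccc(C#N)c1`, atom by atom. C9 is a stereocentre. It carries one hydrogen and three further groups: the oxygen O6, the alkyne carbon C3 and a benzene ring. That ring bears a cyano group meta to C9, and its other four positions carry hydrogen. The alkyne ends at C4, which carries one hydrogen, while C3 carries none. O6 is an ether oxygen that joins C9 to a vinyl group made of C1 and C8. C1 carries one hydrogen, and C8 is a methylene end with two hydrogens. The six reacting atoms thus make one open chain, in the order C8, C1, O6, C9, C3, C4, and the new bond joins the two ends of that chain.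

Next come the bonds that stay but change their order. C1-O6 rises to a double bond, and C1 becomes the carbon of an aldehyde group. C8-C1 drops to a single bond. C9-C3 rises to a double bond. The triple bond C3-C4 drops to a double bond. O6, bonded to both C1 and C9 in the reactant, stays bonded to C1 alone.

That leads to the product, `N#Cc1cccc([CH:9]=[C:3]=[CH:4][CH2:8][CH:1]=[O:6])c1`. C3 now has double bonds to both C9 and C4, which makes up the allene. C9 keeps its hydrogen and the benzene ring with its cyano group, and it is drawn with no stereo mark. C4 keeps its hydrogen and now holds C8. C8 is still a methylene carbon, and it stands between C4 and the aldehyde carbon C1. At the saddle point, C1, O6, C9, C3, C4 and C8 form a ring of six atoms.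

How far a bond has come means the share that it has made of its change in Wiberg bond order between the path's two ends; energies are electronic, at B3LYP-D3(BJ)/def2-SVP, in the gas phase, counted from the minimum at the reactant end of the path. The barrier comes to 23.1 kcal/mol, the reaction energy to -29.1 kcal/mol. At the saddle point C8-C4 measures 2.42 Å (bond order 0.23) and O6-C9 measures 1.88 Å (bond order 0.45). On the mean the two forming and breaking bonds have come 38% of their way at the saddle point; the 120 steps of its class computed alike show a median of 38%, eight of ten between 32% and 41%: this step lies inside that span. These steps split at their median reaction energy, -24.9 kcal/mol: the more downhill half has its saddle points at a median of 37%, the other half at 40%: in this class the bonds have come less far at the saddle points of the more downhill steps; this step is of the more downhill half. Beside two other classes computed alike, from the most downhill on, each with its median reaction energy and the median of how far the bonds have come at its saddle points: 67 steps of the kind a diimide reduction of an alkyne: -89.5 kcal/mol, 15%; this step's own class, 120 steps: -24.9 kcal/mol, 38%; 333 steps of the kind a cheletropic loss of carbon monoxide from a cyclic ketone to a diene: +28.4 kcal/mol, 58%. In this step's class the bonds have come within 6 points of the class's median in eight of ten or more of the steps: so much to allow for on a next step of the class; less far the more downhill that next step is.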